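When the dienophile `CCC=S` meets the diene `C=C1CCCC1=C`, how much separates the endo path from the exo path? The reaction as drawn for the endo path is `C1C[C:9](=[CH2:8])[C:2](=[CH2:4])C1.CC[CH:6]=[S:7]>>CC[C@H:6]1[CH2:8][C:9]2=[C:2](CCC2)[CH2:4][S:7]1`. The diene is a five-membered carbocycle with two adjacent ring carbons, C9 and C2, and each of these carries a methylene end: C8 sits on C9 and C4 sits on C2. The other three ring carbons are plain methylene groups and change no bond. Both methylene ends of the diene are alike as drawn, and the sulfur can end up bonded to either of them with one and the same constitution of the ring. The dienophile brings a carbon-sulfur double bond, C6-S7, with an ethyl group and a hydrogen on C6.

Two bonds form in this step: C8-C6 joins carbon to carbon, and C4-S7 joins carbon to sulfur. A new ring of six atoms closes, made up of C6, C8, C9, C2, C4 and S7. C9-C2 rises to a double bond and ends up shared by the five-membered ring and the new ring. C8-C9, C2-C4 and C6-S7 each drop to a single bond. C6 ends up carrying four different groups: the hydrogen, the ethyl group, C8 and S7.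

The two paths make and break the same bonds, and they differ in how the dienophile is oriented relative to the diene. The names endo and exo refer to the ethyl group. As drawn, the endo path leads to `CC[C@H:6]1[CH2:8][C:9]2=[C:2](CCC2)[CH2:4][S:7]1`, the exo path to `CC[C@@H:6]1[CH2:8][C:9]2=[C:2](CCC2)[CH2:4][S:7]1`, and these two drawings differ only in the configuration at C6. They are mirror images, and the hand drawn is arbitrary, since each path gives both. Three questions are open. How far apart are the reacting atoms at each transition state? Do the two new bonds keep pace with each other? What barrier does each path come to?

At both transition states the reacting atoms form a ring of six atoms. The endo saddle point shows lengths of 2.25 Å for C8-C6 and 2.61 Å for C4-S7 at the endo transition state. The exo saddle point shows lengths of 2.27 Å for C8-C6 and 2.53 Å for C4-S7 at the exo transition state. As for the position of these saddle points along the way, the transition state is early in both paths.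

Turning to the energies, here the level is ωB97M-V/def2-TZVP//B3LYP-D3(BJ)/def2-SVP in the gas phase, energies are told in electronic energy and a barrier is measured from the separated molecules, save where something else is named. What barriers do the two paths show? The barrier in electronic energy above the separated molecules at ωB97M-V/def2-TZVP//B3LYP-D3(BJ)/def2-SVP in the gas phase on the endo path, 6.2 kcal/mol, and that on the exo path, 6.7 kcal/mol, are about the same. Expressed as a gap, the barrier in electronic energy above the separated molecules at ωB97M-V/def2-TZVP//B3LYP-D3(BJ)/def2-SVP in the gas phase of the exo path and that of the endo path lie 0.5 kcal/mol apart, which counts as about the same. The endo path and the exo path lie too close to name a winner. And what lies at the end of each path, once the new ring has closed? The reaction energy in electronic energy between the separate, relaxed molecules of the two sides at ωB97M-V/def2-TZVP//B3LYP-D3(BJ)/def2-SVP in the gas phase on the endo path, -47.1 kcal/mol, and that on the exo path, -47.3 kcal/mol, are about the same. This small gap between enantiomeric products can only come from the conformers computed.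

What, then, distinguishes the two transition states from each other? By bond order is meant the Wiberg bond order in the IAO basis, at B3LYP-D3(BJ)/def2-SVP. On that measure and in one of the two distances, the two paths are about the same in the C8-C6 distance and the mean share of their change in bond order that the two forming bonds have made, all at the transition state. The two saddle points part at the carbon-sulfur bond under formation: C4-S7 at the exo transition state, 2.53 Å, is shorter than that bond at the endo transition state, 2.61 Å. How evenly do the two new bonds grow on each path? The synchronicity at the exo transition state, 0.96, is larger than that at the endo transition state, 0.87. And how do the two new bonds stand relative to each other on the exo path? C8-C6 and C4-S7 are about equally far along at the exo transition state. One further pair of barriers completes the comparison: the barrier in electronic energy above the separated molecules at B3LYP-D3(BJ)/def2-SVP in the gas phase on the endo path, -0.6 kcal/mol, and that on the exo path, -0.2 kcal/mol, are about the same.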